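Phenyl member: `C[C:2](c1ccccc1)=[N+:3]=[N-:8].N#C[C:7]#[CH:4]>>C[C@@:2]1(c2ccccc2)[N:3]=[N:8][C:7](C#N)=[CH:4]1`

Cyano member: `C[C:2](C#N)=[N+:3]=[N-:8].N#C[C:7]#[CH:4]>>C[C@@:2]1(C#N)[N:3]=[N:8][C:7](C#N)=[CH:4]1`

The two reactions drawn here belong to one class: read from left to right, each is a 1,3-dipolar cycloaddition of a diazo compound to an alkyne.

One swap separates the two structures: the group on C2 is a phenyl ring in the phenyl member and a cyano group in the cyano member. Everything else is shared. C2 also carries a methyl group and is the carbon end of the diazo unit, which runs C2, N3, N8, with the positive formal charge on N3 and the negative one on N8. The partner in both is a terminal alkyne: C4 bears a hydrogen, C7 bears a cyano group, and the two are joined by a triple bond. Note to self: the cyano group on C7 is common to both members and is not the varied one. Two bonds form, the same in both members: C2-C4 and N8-C7. No bond breaks outright. C2-N3 drops to a single bond, and C4-C7 ends up drawn as a double bond. The changed group therefore sits directly on a reacting atom, C2 being one end of the new C2-C4 bond. Both products are rings of five atoms, in the order C2, N3, N8, C7, C4, with a double bond between N3 and N8. C2 is a ring carbon with four single bonds, a stereocentre as drawn.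

A barrier means, for both members, the height above the separated molecules; both levels are asked on one set of geometries, optimised at B3LYP-D3(BJ)/def2-SVP; no lower barrier is named where the two lie within 1.0 kcal/mol; the kind of energy and the medium stay the same throughout: electronic energy, in the gas phase.

The phenyl member's barrier stands at 13.8 kcal/mol and the cyano member's at 17.4 kcal/mol at B3LYP/def2-SVP; between the two lies a gap of 3.6 kcal/mol, the phenyl member being the lower.

At B3LYP-D3(BJ)/def2-SVP the barrier is 6.9 kcal/mol for the phenyl member and 11.4 kcal/mol for the cyano member: the phenyl member has the lower one, by 4.5 kcal/mol.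

The phenyl member's barrier moves by -6.9 kcal/mol from B3LYP/def2-SVP to B3LYP-D3(BJ)/def2-SVP, the cyano member's by -6.0 kcal/mol; taken as the cyano member's barrier less the phenyl member's, the gap is +3.6 kcal/mol at B3LYP/def2-SVP and +4.5 kcal/mol at B3LYP-D3(BJ)/def2-SVP, a move of 0.9 kcal/mol.

Over 327 counted pairs, made of 313 reactions of this class, by size, the median move is 6.9 kcal/mol for a barrier and 0.7 kcal/mol for a gap, and eight gaps of ten move by 1.8 kcal/mol or less; where the gap is called at B3LYP/def2-SVP, in 238 pairs, the order holds at B3LYP-D3(BJ)/def2-SVP in 184, turns in 11 and is too close to call in 43; this pair is among those counted.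

When a further pair of the class is taken up, the gap at B3LYP/def2-SVP carries over to B3LYP-D3(BJ)/def2-SVP as it is, within 1.8 kcal/mol in eight cases of ten; against a gap's 0.7 kcal/mol, a barrier's own median move is 6.9 kcal/mol: twice as much or more; how true either level is lies outside these numbers.

This pair's own move of the gap, 0.9 kcal/mol, lies within the 1.8 kcal/mol of eight in ten; the phenyl member has the lower barrier at B3LYP/def2-SVP and at B3LYP-D3(BJ)/def2-SVP alike: the order holds.

How often such an estimate holds was counted on some computed cases of the class; for further cases it may hold less often.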